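Let us read the reactant `CN1C[CH:6]2[C:2](C)=[N:7][C:1]12N` as it is drawn on the board. C1 carries an amino group and is bonded to the ring nitrogen that bears a methyl group; it is also bonded to N7 and to C6. C6 is a carbon with one hydrogen, joined to C1, to C2 and to the methylene group that leads back to the methylated nitrogen. C2 carries a methyl group and is doubly bonded to N7. So C1, C6, C2 and N7 make a four-membered ring, and it shares the C1-C6 edge with a second four-membered ring.

Now the product `CN1C[CH:6]=[C:2](C)[N:7]=[C:1]1N`. Here C1-C6 breaks, and the two small rings open into one ring of six atoms. C2-C6 rises to a double bond, C2-N7 drops to a single bond, and C1-N7 rises to a double bond. One bond is lost and three bonds shift among four atoms. At the saddle point the reacting atoms form a ring of four atoms.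

What do we want to know? How high is the climb to that saddle point, and how much does the number move when we change the level while keeping the structures? Before any energy goes on the board we fix our convention: the level is B3LYP-D3(BJ)/def2-SVP in the gas phase and the energies are given in electronic energy, unless something else is named; a barrier is counted from the minimum at the reactant end of the path.

For the climb the calculation gives a 10.5 kcal/mol barrier in electronic energy above the minimum at the reactant end of the path at B3LYP-D3(BJ)/def2-SVP in the gas phase. What do the other two levels make of it? For the opening of this bicycle the calculation gives a 10.6 kcal/mol barrier in electronic energy above the minimum at the reactant end of the path at B3LYP/def2-SVP//B3LYP-D3(BJ)/def2-SVP in the gas phase. Beside it on the board the calculation gives a 13.7 kcal/mol barrier in electronic energy above the minimum at the reactant end of the path at ωB97M-V/def2-TZVP//B3LYP-D3(BJ)/def2-SVP in the gas phase.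

How much energy separates the two ends of the path? Here the calculation gives a reaction energy in electronic energy between the minima at the two ends of the path at B3LYP-D3(BJ)/def2-SVP in the gas phase that comes to -52.3 kcal/mol. Then comes a reaction energy in electronic energy between the minima at the two ends of the path at B3LYP/def2-SVP//B3LYP-D3(BJ)/def2-SVP in the gas phase that comes to -51.7 kcal/mol. The third entry is a reaction energy in electronic energy between the minima at the two ends of the path at ωB97M-V/def2-TZVP//B3LYP-D3(BJ)/def2-SVP in the gas phase that comes to -45.8 kcal/mol.

Now we turn to how the climb moves between levels, taken in the same order. The calculation finds that, in electronic energy in the gas phase, the change from B3LYP-D3(BJ)/def2-SVP to B3LYP/def2-SVP//B3LYP-D3(BJ)/def2-SVP moves the barrier, counted from the minimum at the reactant end of the path, by 0.1 kcal/mol, which counts as about the same. It also finds that, in electronic energy in the gas phase, the change from B3LYP-D3(BJ)/def2-SVP to ωB97M-V/def2-TZVP//B3LYP-D3(BJ)/def2-SVP raises the barrier, counted from the minimum at the reactant end of the path, by 3.1 kcal/mol.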